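Notes to self on a matched pair, read off the drawings before anything else. The common partner is `C#[C:9][O:7]C`: O7 carries a methyl group and is bonded to C9, and C9 is one end of a terminal triple bond. The other partner is a carbonyl compound. In the methyl member it is `C[C:3](N)=[O:2]`, in the hydroxy member `N[C:3](O)=[O:2]`. In both, C3 is doubly bonded to O2 and carries an amino group. The only thing that varies is the remaining group on C3, a methyl group or a hydroxy group. That group sits directly on an atom that takes on a new bond.

Bookkeeping, reactants against product. O7-C3 forms. C9-O2 forms. O7-C9 breaks. C3-O2 drops to a single bond. The four reacting atoms make a four-membered ring at the saddle point. The products are `C#[C:9][O:2][C@@:3](C)(N)[O:7]C` and `C#[C:9][O:2][C:3](N)(O)[O:7]C`, each with a four-coordinate C3.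

What would one expect from the structures alone? The forecaster reasoned that the lone pairs of the hydroxy group would feed electron density into the carbonyl oxygen, and that O2 should then attack C9 with greater ease. It thought the hydroxy proton could point at the arriving O7 and assist it. It also expected a tetrahedral carbon bearing three oxygens and a nitrogen to be stabilised by its heteroatoms. The forecaster argued that the methyl group would offer only weak donation and none of this assistance. The forecaster judged the acetamide carbonyl a little more electrophilic, but it thought that advantage would be outweighed.

Conventions before any energy: what follows is electronic energy at B3LYP-D3/TZVP in the gas phase wherever nothing else is named, with each barrier counted from the separate reactants, each as the data set optimised it on its own. The energies are the RGD1 data set's own, at B3LYP-D3/TZVP; the set assigned each saddle point to its reaction with a trained classifier and reports no path followed from any of them at a DFT level; bond orders and charges are ours, at B3LYP-D3(BJ)/def2-SVP on the data set's geometries.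

On which member it is: the blind forecast that the hydroxy member would have the lower barrier holds: the barrier in electronic energy at B3LYP-D3/TZVP in the gas phase (above the separate reactants, each as the data set optimised it on its own) for the methyl member, 60.4 kcal/mol, is higher than that for the hydroxy member, 58.9 kcal/mol. As a difference, the calculation gives that the barrier in electronic energy at B3LYP-D3/TZVP in the gas phase (above the separate reactants, each as the data set optimised it on its own) of the hydroxy member lies 1.5 kcal/mol below that of the methyl member. On the size of the gap: the blind forecast of 3.0 kcal/mol for the gap by which the hydroxy member would lie below the other, both barriers taken in electronic energy at B3LYP-D3/TZVP in the gas phase (above the separate reactants, each as the data set optimised it on its own), came out 1.5 kcal/mol too large, which counts as a hit.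

Now the two saddle points, bond by bond. The varied group is on C3. The bond to ask about at once is O7-C3, and the calculation gives that O7-C3 at the transition state of the hydroxy member, 1.96 Å, is longer than that bond at the transition state of the methyl member, 1.77 Å. Next the bond that breaks: O7-C9 at the transition state of the hydroxy member, 1.67 Å, is longer than that bond at the transition state of the methyl member, 1.56 Å. Then the other new bond: C9-O2 at the transition state of the hydroxy member, 1.43 Å, is shorter than that bond at the transition state of the methyl member, 1.47 Å.

For how far the bonds have changed, bond orders are Wiberg bond orders in the IAO basis, at B3LYP-D3(BJ)/def2-SVP on the data set's geometries. Within the methyl member, C9-O2 is further along than O7-C3 at the transition state of the methyl member. Within the hydroxy member, at the transition state of the hydroxy member, C9-O2 is further along than O7-C3, and O7-C9 is further along than O7-C3 at the transition state of the hydroxy member. On the averages, the mean share of their change in bond order that the three forming and breaking bonds have made at the transition state of the methyl member, 55%, and that at the transition state of the hydroxy member, 53%, are about the same, and the transition state is central in both members. For evenness the calculation gives a synchronicity of 0.84 at the transition state of the methyl member and a synchronicity of 0.79 at the transition state of the hydroxy member. On where the step comes out in energy, the reaction energy in electronic energy at B3LYP-D3/TZVP in the gas phase (between the molecules of the two sides, each as the data set optimised it on its own) for the methyl member, 8.0 kcal/mol, and that for the hydroxy member, 8.5 kcal/mol, are about the same.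

Which O7-C3 distance at the transition state goes with the lower barrier?

In this pair the lower barrier in electronic energy at B3LYP-D3/TZVP in the gas phase goes with the longer O7-C3 distance at the transition state.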